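We start with what the forecaster had in front of it: the structures, the list of bonds that change, the level and the medium. It had no length, no energy and no charge from the calculation. So let us put on the board just what it saw, and nothing more. We draw the step like this: `FC(F)(F)C(F)(F)[C:9](/[CH:3]=[CH:5]/CCC[CH:7]=[CH2:1])=[CH2:4]>>FC(F)(F)C(F)(F)[C:9]1=[CH:3][C@H:5]2CCC[C@@H:7]2[CH2:1][CH2:4]1`.

The step drawn here, read from left to right, is an intramolecular Diels-Alder reaction.

Let us walk along the chain. C4 is the methylene end of one double bond, and its neighbour C9 carries the perfluoroethyl group. C9 is bonded to C3, and C3 and C5 share the second double bond. From C5, three methylene groups lead to C7, whose double bond ends in C1. Two bonds form, C5-C7 and C4-C1. C3-C9 rises to a double bond, while C5-C3, C9-C4 and C7-C1 each drop to a single bond. The product as drawn has a five-membered ring fused to a six-membered ring. The transition state we are asked about is the trans one.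

Now we follow the forecaster from these structures alone. The forecaster reasoned that the two new bonds would form unevenly. It reasoned that the short tether would pull C5 and C7 toward each other, and that C5-C7 would be the shorter of the two. The forecaster thought C4-C1 would stay noticeably longer, given the perfluoroethyl group beside C4 and the trans arrangement. For the height of the barrier, the forecaster judged the electronic match between the diene and a plain terminal alkene to be poor. It expected that poor match and the trans ring fusion through the tether to weigh on the barrier. The forecaster pictured a central transition state.

With that on the board, we can turn to the calculation, and we begin with the energy. Energies are given in electronic energy at ωB97M-V/def2-TZVP//B3LYP-D3(BJ)/def2-SVP in the gas phase, unless something else is named, and a barrier is counted from the reactant at its lowest located minimum. For this step the calculation finds a 22.7 kcal/mol barrier in electronic energy above the reactant at its lowest located minimum at ωB97M-V/def2-TZVP//B3LYP-D3(BJ)/def2-SVP in the gas phase. The blind forecast of 27.0 kcal/mol for the barrier in electronic energy above the reactant at its lowest located minimum at ωB97M-V/def2-TZVP//B3LYP-D3(BJ)/def2-SVP in the gas phase came out 4.3 kcal/mol too high. Across the whole step, from one side of the arrow to the other, we also have a reaction energy in electronic energy between the separate, relaxed molecules of the two sides at ωB97M-V/def2-TZVP//B3LYP-D3(BJ)/def2-SVP in the gas phase that comes to -39.7 kcal/mol.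

Next we go to the saddle point and ask what moves there. Along the path the bonds change in one stage. The motion across the top comes with a single imaginary frequency of 478i cm-1. C5-C7 makes up 40% of the stretching of the two forming bonds in the imaginary mode, and C4-C1 makes up 60% of the stretching of the two forming bonds in the imaginary mode.

Now the distances, beginning on the tether side of the new ring. The optimised structure has C5-C7 measuring 2.27 Å at the transition state. The forecast of 2.20 Å for C5-C7 came out 0.07 Å too short, which counts as a hit. Over at the two terminal carbons we find C4-C1 measuring 2.23 Å. The forecast of 2.38 Å for C4-C1 came out 0.15 Å too long, which counts as a hit. Setting the pair side by side, C4-C1 at the transition state, 2.23 Å, is shorter than C5-C7, 2.27 Å. For scale, the computed path closes with C5-C7 measuring 1.53 Å at the product end of the path and C4-C1 measuring 1.54 Å.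

To go beyond distances we need two further quantities, so we fix what they mean: charges are IAO charges and bond orders are Wiberg bond orders in the IAO basis, at B3LYP-D3(BJ)/def2-SVP. Let us take the charges on the four carbons that receive new bonds, one atom at a time. We compare C5 with a charge of -0.10 e at the reactant end of the path with C5 with a charge of -0.09 e at the transition state. Its partner gives C7 with a charge of -0.11 e at the reactant end of the path and C7 with a charge of -0.11 e at the transition state. At the other new bond there is C4 with a charge of -0.27 e at the reactant end of the path, to be set beside C4 with a charge of -0.25 e at the transition state. Its partner gives C1 with a charge of -0.30 e at the reactant end of the path and C1 with a charge of -0.29 e at the transition state.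

Bond orders come next, and the two new bonds go on the board straight away. The saddle point has C5-C7 with a bond order of 0.32 and C4-C1 with a bond order of 0.39. Among the bonds already in place we find C3-C9 with a bond order of 1.32 and C5-C3 with a bond order of 1.51. Beside them stand C9-C4 with a bond order of 1.47 and C7-C1 with a bond order of 1.53.

How far along is the step at this point? Measured against the whole change, C5-C7 stands at 32% of its change in bond order, and C4-C1 stands at 38% of its change in bond order. On average the two forming bonds stand at 35% of their change in bond order. The blind forecast that the transition state would be central does not hold: this is an early transition state.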